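How high is the climb for `Br/[C:7]([CH3:8])=[CH:2]/[CH:4]=[O:6]>>Br[C:7](=[CH2:8])/[CH:2]=[CH:4]\[OH:6]`, and what does its transition state look like?

Seeing only the structures, the forecaster thought that a methyl group cis to the formyl carbon was just what a ring-like arrangement would need. Before we follow that reasoning, read the drawing with me, atom by atom. C8 is the methyl carbon and it is bonded to C7, which also carries the bromine. C7 is double-bonded to C2, C2 is joined to C4, and C4 is the carbonyl carbon with O6 on it. On the right of the arrow H8 has left C8 and is bonded to O6, so the H8-C8 bond breaks and the H8-O6 bond forms. Other drawn bonds change as well: C8-C7 rises to a double bond, C7-C2 drops to a single bond, C2-C4 rises to a double bond, and C4-O6 drops to a single bond. The bromine stays on C7 on both sides of the arrow, and O6 ends up as a hydroxyl group on C4.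

The step drawn here, read from left to right, is a [1,5] sigmatropic shift of hydrogen from a methyl group, cis to the carbonyl group, to the oxygen of an enone or enal, giving a dienol.

Now follow the forecaster's road to a number. The forecaster reasoned that H8-C8 would have to be substantially broken at the saddle point. It reasoned that H8 would also have to bridge two atoms that start far apart. Both points should make the shift costly, in the forecaster's view. The forecaster judged that the dienol would be less stable than its aldehyde tautomer. It thought that the bromo-substituted terminal alkene would do little to help the product. From there the forecaster concluded that the step should be uphill, with a late transition state on the product side. H8 would then already stand closer to O6 than to C8, with a lengthened H8-C8 and a forming H8-O6. The barrier should lie above those of typical enolizations, the forecaster concluded.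

Now to the calculation. You asked about the climb and about the transition state, and I will take the geometry of the saddle point to start with, because the lengths can be pictured straight from the drawing. The calculation locates a saddle point with a single imaginary frequency of 1723i cm-1. H8-O6 makes up 53% of the stretching of the two forming and breaking bonds in the imaginary mode, and H8-C8 makes up 47% of the stretching of the two forming and breaking bonds in the imaginary mode.

Look at the breaking bond now. Along it, the computed path has H8-C8 at 1.10 Å at the reactant end of the path and H8-C8 at 1.41 Å at the transition state. The forecast of 1.40 Å for H8-C8 was 0.01 Å too short, which counts as a hit.

The forming bond is the counterpart. Here the optimised structures give H8-O6 at 0.97 Å at the product end of the path and H8-O6 at 1.24 Å at the transition state. The forecast of 1.25 Å for H8-O6 was 0.01 Å too long, which counts as a hit.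

With the geometry in hand, we can turn to your first question, the height of the climb. Unless something else is named, an energy here is a free energy (harmonic, 1 atm) at ωB97M-V/def2-TZVP on geometries from B3LYP-D3(BJ)/def2-SVP in the gas phase and a barrier is counted from the minimum at the reactant end of the path. Between the two minima the calculation places a reaction energy of 9.7 kcal/mol in free energy (harmonic, 1 atm) between the minima at the two ends of the path at ωB97M-V/def2-TZVP//B3LYP-D3(BJ)/def2-SVP in the gas phase. The climb to the saddle point comes out as a barrier of 27.6 kcal/mol in free energy (harmonic, 1 atm) above the minimum at the reactant end of the path at ωB97M-V/def2-TZVP//B3LYP-D3(BJ)/def2-SVP in the gas phase. The blind forecast of 43.0 kcal/mol for the barrier in free energy (harmonic, 1 atm) above the minimum at the reactant end of the path at ωB97M-V/def2-TZVP//B3LYP-D3(BJ)/def2-SVP in the gas phase was 15.4 kcal/mol too high.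

That leaves the look of the transition state, and for it we need the electrons as well as the distances. Charges are IAO charges and bond orders are Wiberg bond orders in the IAO basis, at B3LYP-D3(BJ)/def2-SVP. Take the migrating atom: H8 carries a charge of 0.16 e on H8 at the reactant end of the path and a charge of 0.27 e on H8 at the transition state. The atom it leaves shows a charge of -0.40 e on C8 at the reactant end of the path and a charge of -0.45 e on C8 at the transition state. The atom that receives it shows a charge of -0.39 e on O6 at the reactant end of the path and a charge of -0.40 e on O6 at the transition state.

Next, the bond orders at the saddle point. The two bonds to H8 stand at a bond order of 0.43 for H8-O6 and a bond order of 0.42 for H8-C8. Along the carbon chain the calculation has a bond order of 1.39 for C8-C7, a bond order of 1.39 for C7-C2 and a bond order of 1.38 for C2-C4. The carbonyl end of the molecule shows a bond order of 1.45 for C4-O6.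

Now put those orders on a scale from one end of the path to the other. H8-O6 has made 52% of its change in bond order, and H8-C8 has made 57% of its change in bond order. H8-C8 and H8-O6 are about equally far along at the transition state. Along the path the bonds change in one stage. On average the two forming and breaking bonds stand at 55% of their change in bond order at the transition state. The blind forecast that the transition state would be late does not hold: the transition state is central.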